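A: In `c1c(c(OC[CH:8]=[CH2:3])[c:2]c([C@@H]2[C@H](Oc3ccccc3)C(N2c2cc(c(OC)c(OC)c2)OC)=O)c1N)OC>>c1c(cc(OC)c(c1OC)OC)N1C([C@@H](Oc2ccccc2)[C@H]1c1c(N)cc(OC)c2[c:2]1[CH2:3][CH:8]CO2)=O` the bond to make is C3-C2, and C3-C8 becomes a single bond. No bond breaks.

B: What sits on the reacting atoms?

A: C2 is the radical carbon of the benzene ring. One of its ring neighbours bears the allyloxy group, and the other bears the lactam ring. C3 is the terminal methylene of the allyl group. C8 is the inner alkene carbon, joined to the methylene on the ether oxygen.

B: Which ring does the new bond close?

A: The new ring in the product holds six atoms, among them the ether oxygen and two carbons of the benzene ring. The radical is drawn on C8 in the product. What happens here is a closure of a six-membered ring by an aryl radical at an allyl group.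

B: Then the lengths. What does the alkene bond measure in the reactant?

A: The reactant has a C3-C8 length of 1.32 Å at the reactant end.

B: How far apart are C3 and C2 in the transition state, and what has become of the alkene bond there?

A: The transition state shows a C3-C2 separation of 2.33 Å in the transition state and C3-C8 measuring 1.35 Å in the transition state.

B: And in the product?

A: The product has C3-C2 measuring 1.52 Å in the path's last minimum and C3-C8 measuring 1.48 Å at the path's product end.

B: How high is the climb to that transition state?

A: The neural network potential OrbMol v2 yielded energies and structures. For this step, gas-phase electronic energy is meant, counted from the path's first minimum. The computation yields a barrier of 6.3 kcal/mol. The path began from one initial conformer.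

B: Where does the step finish in energy?

A: The step comes out with a -36.4 kcal/mol reaction energy between the two end minima. The potential was built to copy ωB97M-V/def2-TZVPD.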